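Reading the drawn step, `c1c(nn(/c(=N/[H])c1)Cc1c[c:5](no1)[O-:7])-c1cscc1.C[CH2:2][Br:6]>>c1(nn(Cc2on[c:5]([O:7][CH2:2]C)c2)/c(=N/[H])cc1)-c1cscc1.[Br-:6]`, I have two bonds to deal with: O7-C2 forms and C2-Br6 breaks. What happens here is an SN2 attack on an alkyl halide by an aryloxide. Now for the groups around those atoms. The substrate holds a five-membered ring with an oxygen and a nitrogen side by side in it. That ring is joined through a methylene group to a six-membered ring with two nitrogens side by side, and this second ring carries a thiophene ring. O7 hangs on C5 of the five-membered ring and bears the negative charge as drawn, and C5 has the ring nitrogen as a neighbour. On the other partner, C2 is a methylene carbon that holds a methyl group and Br6. In the product C2 sits on O7, and Br6 is a bromide ion on its own.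

Set the pictures side by side. How long is C2-Br6 in each? The calculation finds C2-Br6 measuring 1.99 Å in the path's first minimum, next to C2-Br6 measuring 2.44 Å at the saddle point. And the new bond, O7-C2? Here the optimised structures show O7-C2 at 2.10 Å at the saddle point and O7-C2 measuring 1.45 Å at the path's end.

Next, how much bond does each of the two carry? Before the numbers: GFN2-xTB supplied charges and Wiberg bond orders. Here I find an O7-C2 bond order of 0.27 in the transition structure and a C2-Br6 bond order of 0.52. C5-O7 is drawn single in both substrate and product. What does the computed bond look like at the transition state? The same structure holds a C5-O7 bond order of 1.33 at the transition state. Which partner gives electrons? Here the substrate has given up charge at the saddle point, and the bromoethane has taken up charge at the transition state.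

That leaves the number a chemist wants before planning anything: how high is the barrier? OrbMol v2 (a neural network potential) yielded both geometries and energies. Barriers count from the two partners' complex, as gas-phase electronic energy, unless said otherwise. For this step the computation returns a 12.0 kcal/mol barrier. One initial conformer underlies the barrier. The potential approximates ωB97M-V/def2-TZVPD.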